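What could the forecaster see, and what lay beyond its view? It had the structures, the bonds that change, the level and the medium, and it saw no number of the calculation. The reaction as drawn is `[CH:2]#[N+:4][S-:1].C[C:9](C)=[CH:5]C1CCC1>>C[C:9]1(C)[CH:2]=[N:4][S:1][C@H:5]1C1CCC1`. As drawn, from left to right, this step is a 1,3-dipolar cycloaddition of a nitrile sulfide to an alkene. Partner A is `[CH:2]#[N+:4][S-:1]`, which bears S1, C2 and N4, and partner B is `C[C:9](C)=[CH:5]C1CCC1`, which bears C5 and C9.

What can be read off the drawing? In partner A, N4 is bonded to both C2 and S1. In partner B, C9 carries two methyl groups and C5 carries a cyclobutyl ring. Bonds C2-C9 and S1-C5 form, while C9-C5 drops to a single bond and C2-N4 drops to a double bond. The product holds a five-membered ring.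

What might all this mean for the barrier? The forecaster reasoned that a nitrile sulfide would react readily. It expected the barrier to lie above that of the parent reaction since C2 would have to approach C9 with its two methyl groups. The forecaster expected C2-C9 to be the shorter contact at the transition state since a carbon-carbon bond would be shorter once formed. In the forecaster's view sulfur's larger radius would keep S1-C5 the longer contact. The forecaster reasoned that a strongly exothermic step would have an early transition state.

Each of these claims needs its own test. Is there a saddle point between the two sides, and how many stages does the path have? The optimised saddle point has a single imaginary frequency of 341i cm-1, and along the path the bonds change in one stage.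

How far apart do the reacting ends stand there? The calculation finds C2-C9 measuring 2.22 Å at the transition state. The forecast of 2.30 Å for C2-C9 was 0.08 Å too long, which counts as a hit. At the sulfur end, the optimised structure has S1-C5 measuring 2.91 Å. The forecast of 2.55 Å for S1-C5 was 0.36 Å too short. For scale, the closed ring has C2-C9 measuring 1.53 Å at the product end of the path and S1-C5 measuring 1.87 Å.

A length needs a second measure beside it, so bond orders come in here. The bond orders are of Wiberg's kind, in the IAO basis and the charges are IAO charges, at B3LYP-D3(BJ)/def2-SVP. The bond order of C2-C9 at the transition state, 0.28, is larger than that of S1-C5, 0.22. The multiple bonds of the two partners show C2-N4 with a bond order of 2.24 at the transition state and C9-C5 with a bond order of 1.58. What do the forming bonds show on a common scale? C2-C9 has made 29% of its change in bond order, and S1-C5 has made 22% of its change in bond order. The two forming bonds have made 25% of their change in bond order on average. As to where the saddle point lies on the path, the blind forecast that the transition state would be early holds: the saddle point is early.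

Which way does charge move between the partners? Partner B has given up 0.06 e of charge at the transition state, and partner A has taken up 0.06 e of charge at the transition state.

That leaves the energies, and their convention has to be fixed now: the level is ωB97M-V/def2-TZVP//B3LYP-D3(BJ)/def2-SVP in the gas phase and the energies are given in electronic energy, unless something else is named; a barrier is counted from the separated molecules. What do the frontier orbitals of the separate partners offer? The gap from the HOMO of partner A to the LUMO of partner B at B3LYP-D3(BJ)/def2-SVP, 6.8 eV, is larger than the gap from the HOMO of partner B to the LUMO of partner A at B3LYP-D3(BJ)/def2-SVP, 5.6 eV. What separates the two sides of the step? The computed answer is a reaction energy in electronic energy between the separate, relaxed molecules of the two sides at ωB97M-V/def2-TZVP//B3LYP-D3(BJ)/def2-SVP in the gas phase that comes to -53.3 kcal/mol.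

What does reaching the saddle point cost each partner? The electronic distortion energy of partner A at B3LYP-D3(BJ)/def2-SVP in the gas phase, 13.6 kcal/mol, is larger than that of partner B, 6.9 kcal/mol. Against that cost stands an electronic interaction energy of -15.1 kcal/mol between the two distorted partners at the transition state at B3LYP-D3(BJ)/def2-SVP in the gas phase.

So how high is the barrier? One computed figure is a 5.3 kcal/mol barrier in electronic energy above the separated molecules at B3LYP-D3(BJ)/def2-SVP in the gas phase. Beside it stands a 10.3 kcal/mol barrier in electronic energy above the separated molecules at ωB97M-V/def2-TZVP//B3LYP-D3(BJ)/def2-SVP in the gas phase. The blind forecast of 15.5 kcal/mol for the barrier in electronic energy above the separated molecules at ωB97M-V/def2-TZVP//B3LYP-D3(BJ)/def2-SVP in the gas phase was 5.2 kcal/mol too high.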